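The bonds to be made and broken are named by the atom labels of the reaction as drawn: `Cl[C:7]#[N+:3][O-:5].C[C@H](Br)[CH:1]=[O:4]>>C[C@H](Br)[C@H:1]1[O:5][N:3]=[C:7](Cl)[O:4]1`. The step drawn here, read from left to right, is a 1,3-dipolar cycloaddition of a nitrile oxide to a carbonyl group.

On the left stand a nitrile oxide, `[O-:5][N+:3]#[C:7]Cl`, and an aldehyde, `C[C@H](Br)[CH:1]=[O:4]`. In the nitrile oxide, C7 carries a chlorine and is triple-bonded to N3, which bears the formal positive charge; O5, on N3, bears the formal negative charge. In the aldehyde, C1 carries a hydrogen and is double-bonded to O4; its other neighbour is a stereogenic carbon bearing bromine, a methyl group and a hydrogen. On the right stands one neutral molecule, `C[C@H](Br)[C@H:1]1[O:5][N:3]=[C:7](Cl)[O:4]1`, whose five-membered ring contains C1, O5, N3, C7 and O4. Two bonds form, C7-O4 and O5-C1. C7-N3 drops to a double bond and O4-C1 drops to a single bond; no bond breaks outright. C1 is a stereocentre on the right, with its configuration drawn.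

The energies are electronic, in the gas phase; reaction energies are differences between the separate, relaxed molecules of the two sides; both levels are run on one set of geometries, from B3LYP-D3(BJ)/def2-SVP. For this step the calculation gives a reaction energy of -40.5 kcal/mol at B3LYP-D3(BJ)/def2-SVP and of -37.6 kcal/mol at B3LYP-D3(BJ)/def2-TZVP: the reaction energy shifts by +2.9 kcal/mol. Within the class, over 73 counted steps, the shift has a median of +3.9 kcal/mol, eight of ten from +2.8 kcal/mol to +4.9 kcal/mol; among those counted, this step lies inside that span. With a further step of this class in hand, add 3.9 kcal/mol to the value at B3LYP-D3(BJ)/def2-SVP, and the result estimates its reaction energy at B3LYP-D3(BJ)/def2-TZVP; the margin is 1.1 kcal/mol, as far as that span reaches from the median; what the margin covers is the shift's spread among the counted steps, not the error of either level. For this step the rule yields -40.5 kcal/mol plus 3.9 kcal/mol, that is -36.6 kcal/mol, against -37.6 kcal/mol at B3LYP-D3(BJ)/def2-TZVP; the difference, 1.0 kcal/mol, is inside the margin. With the geometries unchanged, a better level, ωB97M-V/def2-TZVP, gives this step a reaction energy of -49.2 kcal/mol.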